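Hand a chemist a drawing and ask for a barrier and two bond lengths, and this is the position the forecaster was in. It could see the structures, the bonds that change and the question. It could see no number from the calculation. The drawing is this: `C1OC(C(/C=C/[C@H]2[C@@]3(C)[C@H](CCC2=C)[C@@](C[N:4](Cc2nccs2)CCC[CH2:3][Br:2])(C)[C@H](O)CC3)=C1)=O>>O=C1OCC=C1/C=C/[C@@H]1C(=C)CC[C@H]2[C@@]1(C)CC[C@@H](O)[C@]2(C[N+:4]1([CH2:3]CCC1)Cc1nccs1)C.[Br-:2]`. The reaction is a cyclisation in which an amine drives out bromide from its own chain. Two bonds change: N4-C3 forms and C3-Br2 breaks. The product carries a positively charged nitrogen in a five-membered ring, and bromide stands apart as the anion.

The forecaster reasoned that charge would separate as the neutral amine gave an ion pair. It expected nothing around the molecule to help that charge, and it reasoned that this would raise the barrier. It thought the short tether would prevent a straight line of attack and cost some overlap. It also thought the thiazolylmethyl group would make the nitrogen a little less nucleophilic. Against those costs, it argued that bromide would be a good leaving group. It assumed the large substituents would help to carry the new charge. The forecaster weighed these points and guessed a figure for the barrier. It expected a late transition state, with C3-Br2 stretched hard. It reasoned that N4-C3 would be well developed there but clearly longer than in the product.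

Now to the calculation. Both geometries and energies stem from a neural network potential named OrbMol v2. The zero is the path's first minimum, with gas-phase electronic energy, except where stated.

For closing this ring, the calculation arrives at a barrier of 33.0 kcal/mol. The blind guess of 23.0 kcal/mol for the barrier turned out 10.0 kcal/mol too low. The energy balance of the whole step comes to a reaction energy of 11.0 kcal/mol between the minima at either end, with the products still together as an ion pair. The barrier rests on one initial conformer.

How far have the two bonds changed at the transition state? GFN2-xTB provided the bond orders, of Wiberg's kind. The calculation places there a bond order of 0.28 for N4-C3 at the transition state beside a bond order of 0.59 for C3-Br2. By these bond orders, the transition state comes earlier than the forecaster expected.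

Take the carbon-bromine bond, the one that breaks. The reactant has C3-Br2 at 1.95 Å at the start of the path, and the saddle point shows C3-Br2 measuring 2.45 Å in the transition structure. The guess of 2.50 Å for C3-Br2 proved 0.05 Å too long.

The new carbon-nitrogen bond comes next. The optimised saddle point shows an N4-C3 distance of 2.10 Å at the saddle, and the product has N4-C3 measuring 1.53 Å at the product end. The blind guess of 2.05 Å for N4-C3 at the transition state turned out 0.05 Å too short. The potential imitates ωB97M-V with def2-TZVPD. The uphill reaction energy belongs to the gas phase. A polar solvent stabilises the ammonium and bromide ions, and there such a ring closure runs downhill.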